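`C[C:4](=O)[O:3]/[CH:9]=[CH:5]\[C:1](c1ccccn1)=[O:2]>>C[C:4](=O)[O:2]/[C:1](c1ccccn1)=[CH:5]\[CH:9]=[O:3]`

`C[C:4](=O)[O:3]/[CH:9]=[CH:5]\[C:1](C1CC1)=[O:2]>>C[C:4](=O)[O:2]/[C:1](C1CC1)=[CH:5]\[CH:9]=[O:3]`

Each of the two reactions drawn here, read from left to right, is a 1,5-shift of an acyl group between the two oxygens of an enol ester of a 1,3-dicarbonyl compound.

What stays the same in both reactions is the reacting chain and the acetyl group on it. Each reactant, in the 2-pyridyl member as in the cyclopropyl member, is an enol acetate: the acetyl carbon C4 is bound to O3, O3 to the alkene carbon C9, C9 by a double bond to C5, and C5 to the ketone carbon C1, which carries O2. In both members, O2-C4 forms and O3-C4 breaks. Within the chain, C1-C5 rises to a double bond, C9-O3 rises to a double bond, O2-C1 drops to a single bond and C5-C9 drops to a single bond. The one group that differs stands on C1. C1 is an end of neither O2-C4 nor O3-C4; it is the direct neighbour of O2, the atom that gains the new bond. The 2-pyridyl member carries a six-membered ring with one nitrogen, bound through the carbon beside that nitrogen; the cyclopropyl member carries a three-membered ring of carbon. Each product is again an enol acetate, with the acetyl group on O2, the group of its member on C1, and C9 an aldehyde carbon double-bonded to O3.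

A barrier means, for both members, the height above the reactant at its lowest located minimum; two barriers that lie 1.0 kcal/mol or less apart count as too close to call; all barriers here are electronic energies from one level, B3LYP-D3(BJ)/def2-SVP; both media use one set of geometries, optimised in the gas phase.

For the 2-pyridyl member the barrier in the gas phase is 14.4 kcal/mol, for the cyclopropyl member it is 13.2 kcal/mol; between the two lies a gap of 1.2 kcal/mol, the cyclopropyl member being the lower.

The barriers in a conductor-like polarizable continuum model of acetonitrile are 15.5 kcal/mol for the 2-pyridyl member and 14.7 kcal/mol for the cyclopropyl member; with 0.8 kcal/mol between the two, the barriers are too close to call.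

Between the gas phase and the conductor-like model of acetonitrile the two barriers move by +1.1 kcal/mol (the 2-pyridyl member) and +1.5 kcal/mol (the cyclopropyl member); taken as the cyclopropyl member's barrier less the 2-pyridyl member's, the gap is -1.2 kcal/mol in the gas phase and -0.8 kcal/mol in the conductor-like model of acetonitrile, a move of 0.4 kcal/mol.

For the 311 pairs counted in this class, which 235 reactions make up, 0.5 kcal/mol is the median size of a barrier's move and 0.3 kcal/mol that of a gap's; eight of ten gaps move by 0.8 kcal/mol or less; where the gap is called in the gas phase, in 175 pairs, the order holds in the conductor-like model of acetonitrile in 149, turns in none and is too close to call in 26; this pair is among those counted.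

For a further pair of this class, the gap in the conductor-like model of acetonitrile is usually found within 0.8 kcal/mol of the gap in the gas phase; a single barrier moves further, though by less than twice as much: 0.5 kcal/mol in the median against 0.3 kcal/mol; how true the continuum model is lies outside these numbers.

This pair's own move of the gap, 0.4 kcal/mol, lies within the 0.8 kcal/mol that covers eight cases of ten; and the order that is called in the gas phase cannot be called in the conductor-like model of acetonitrile.

How often such an estimate holds was counted on some computed cases of the class; for further cases it may hold less often.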